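The starting molecule is an ether: an oxygen joins a crotyl group, with its methyl-bearing double bond, to a vinyl group that carries fluorine at its outer carbon. The product is an aldehyde with fluorine on the carbon beside the carbonyl group and a vinyl group one carbon further on.

`C/[CH:8]=[CH:9]/[CH2:4][O:6]/[CH:2]=[CH:5]\F>>C[C@H:8]([CH:9]=[CH2:4])[C@H:5](F)[CH:2]=[O:6]`

C5-C8 forms and O6-C4 breaks. The reacting atoms form a ring of six atoms at the transition state, in a boat shape.

In e, and in the order reactant end of the path, transition state, product end, the labelled atoms bear these IAO charges, at B3LYP-D3(BJ)/def2-SVP: C5 0.04, 0.08, 0.14; C2 0.02, 0.12, 0.25; O6 -0.33, -0.43, -0.35; C4 -0.04, -0.14, -0.29; C9 -0.17, -0.17, -0.14; C8 -0.10, -0.06, -0.11.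

C2 is the vinyl carbon bonded to the ether oxygen O6, and in the product it is the carbon of the aldehyde group. On the charges the calculation finds that among the labelled atoms C2 has become more positive by 0.10 e on the way to the transition state, more than any other. In the drawing C2 is an end of neither O6-C4 nor C5-C8; through O6 it sits next to the one, and through C5 next to the other.

Once more in the order reactant end of the path, transition state, product end, the bonds that change have these Wiberg orders (IAO basis, at B3LYP-D3(BJ)/def2-SVP): C5-C8 0.00, 0.28, 0.97; O6-C4 0.91, 0.32, 0.00; C2-O6 1.09, 1.46, 1.95; C4-C9 1.03, 1.48, 1.98; C5-C2 1.79, 1.44, 0.96; C9-C8 1.91, 1.46, 1.01.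

O6-C4 is the bond between the ether oxygen and the methylene carbon of the crotyl group. C5-C8 joins the fluorine-bearing carbon to the methyl-bearing carbon of the crotyl double bond. In the computed orders, of the bonds that form or break, O6-C4, which breaks, has come furthest at the transition state, 65% of its change in bond order, and C5-C8, which forms, least, 28%.

A synchronicity of 1 would mean that the bonds that form or break (C5-C8 and O6-C4) have all gone through the same share of their change in bond order at the transition state; it is 0.61, and the bonds that only change their order are not counted in it.

For the passage of the ether through this ring of six atoms to the aldehyde, the calculation gives a barrier of 33.7 kcal/mol in electronic energy above the reactant at its lowest located minimum at ωB97M-V/def2-TZVP//B3LYP-D3(BJ)/def2-SVP in the gas phase.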